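I start with the drawing: `c1ccc([C:4]#[N+:5][S-:7])cc1.CC/[CH:9]=[CH:3]/C>>CC[C@H:9]1[C:4](c2ccccc2)=[N:5][S:7][C@@H:3]1C`. C4 carries a phenyl ring. N5 is bonded to C4, and S7 is bonded to N5. The formal positive charge stands on N5 and the formal negative charge on S7. On the alkene, C9 carries an ethyl group and C3 carries a methyl group. Two bonds must form: C4-C9 and S7-C3. C9-C3 drops to a single bond. C4-N5 is drawn triple on one side and double on the other. The product holds a five-membered ring with one sulfur and one nitrogen in it.

The step drawn here, read from left to right, is a 1,3-dipolar cycloaddition of a nitrile sulfide to an alkene.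

Now the structures behind the energies. I take the saddle point and the minima on both sides as optimised at B3LYP-D3(BJ)/def2-SVP. Every other level here is a single point on those structures. Three questions stand open. How high is the barrier at the level of the geometry? What is the reaction energy there? How far do both numbers differ at the other levels?

The setting, unless another is named: electronic energy, B3LYP-D3(BJ)/def2-SVP, the gas phase, with a barrier measured from the separated molecules.

I begin with the geometry's own level. The calculation finds a 5.9 kcal/mol barrier above the separated molecules, in electronic energy at B3LYP-D3(BJ)/def2-SVP in the gas phase. The whole step carries a reaction energy that comes to -44.2 kcal/mol between the separate, relaxed molecules of the two sides, in electronic energy at B3LYP-D3(BJ)/def2-SVP in the gas phase.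

Next I go through the functionals on one basis set. The next level in line gives a 16.4 kcal/mol barrier above the separated molecules, in electronic energy at B3LYP/def2-SVP//B3LYP-D3(BJ)/def2-SVP in the gas phase. Beside that barrier stands a reaction energy that comes to -32.9 kcal/mol between the separate, relaxed molecules of the two sides, in electronic energy at B3LYP/def2-SVP//B3LYP-D3(BJ)/def2-SVP in the gas phase. Going from B3LYP-D3(BJ)/def2-SVP to B3LYP/def2-SVP//B3LYP-D3(BJ)/def2-SVP, in electronic energy in the gas phase, raises the barrier, counted from the separated molecules, by 10.5 kcal/mol.

I move on to another functional on that basis set. Here I get a 5.5 kcal/mol barrier above the separated molecules, in electronic energy at PBE0-D3(BJ)/def2-SVP//B3LYP-D3(BJ)/def2-SVP in the gas phase. The balance of the step is a reaction energy that comes to -53.3 kcal/mol between the separate, relaxed molecules of the two sides, in electronic energy at PBE0-D3(BJ)/def2-SVP//B3LYP-D3(BJ)/def2-SVP in the gas phase. Going from B3LYP-D3(BJ)/def2-SVP to PBE0-D3(BJ)/def2-SVP//B3LYP-D3(BJ)/def2-SVP, in electronic energy in the gas phase, moves the barrier, counted from the separated molecules, by 0.4 kcal/mol: the two values count as about the same.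

Now I keep the functional of the geometry and step through the basis sets. One basis set gives a 6.1 kcal/mol barrier above the separated molecules, in electronic energy at B3LYP-D3(BJ)/6-31G(d)//B3LYP-D3(BJ)/def2-SVP in the gas phase. For the whole step I note a reaction energy that comes to -44.6 kcal/mol between the separate, relaxed molecules of the two sides, in electronic energy at B3LYP-D3(BJ)/6-31G(d)//B3LYP-D3(BJ)/def2-SVP in the gas phase. Going from B3LYP-D3(BJ)/def2-SVP to B3LYP-D3(BJ)/6-31G(d)//B3LYP-D3(BJ)/def2-SVP, in electronic energy in the gas phase, moves the barrier, counted from the separated molecules, by 0.2 kcal/mol: the two values count as about the same.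

Another basis set gives an 8.7 kcal/mol barrier above the separated molecules, in electronic energy at B3LYP-D3(BJ)/def2-TZVP//B3LYP-D3(BJ)/def2-SVP in the gas phase. Alongside it I note a reaction energy that comes to -40.4 kcal/mol between the separate, relaxed molecules of the two sides, in electronic energy at B3LYP-D3(BJ)/def2-TZVP//B3LYP-D3(BJ)/def2-SVP in the gas phase. Going from B3LYP-D3(BJ)/def2-SVP to B3LYP-D3(BJ)/def2-TZVP//B3LYP-D3(BJ)/def2-SVP, in electronic energy in the gas phase, raises the barrier, counted from the separated molecules, by 2.8 kcal/mol.

One level remains, with a functional and a basis set of its own. It delivers an 11.0 kcal/mol barrier above the separated molecules, in electronic energy at M06-2X/6-311+G(d,p)//B3LYP-D3(BJ)/def2-SVP in the gas phase. The last balance for the step is a reaction energy that comes to -47.8 kcal/mol between the separate, relaxed molecules of the two sides, in electronic energy at M06-2X/6-311+G(d,p)//B3LYP-D3(BJ)/def2-SVP in the gas phase. Going from B3LYP-D3(BJ)/def2-SVP to M06-2X/6-311+G(d,p)//B3LYP-D3(BJ)/def2-SVP, in electronic energy in the gas phase, raises the barrier, counted from the separated molecules, by 5.1 kcal/mol.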